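What was the forecaster's first thought on seeing `c1n(c(=O)c(n[c:9]1[CH:6]=[CH2:3])Nc1ccc(nc1C(F)(F)F)OC)[C@@H](C1CC1)C.C[CH:5]C>>C1(CC1)[C@H](n1c[c:9](nc(Nc2c(nc(OC)cc2)C(F)(F)F)c1=O)[CH:6][CH2:3][CH:5](C)C)C`? The forecaster pictured the isopropyl radical attacking the unsubstituted terminal carbon C3 of the vinyl group, with the unpaired electron expected on C6 next to the ring. It reasoned that this radical would be delocalized into the ring.

What about the electronic demands of the two partners? The forecaster judged the isopropyl radical to be fairly nucleophilic because its two methyl groups would donate electron density to C5. It argued that the imine-like nitrogen and the carbonyl group of the ring should make the acceptor orbital of the vinyl group fairly low. It expected this polar match to lower the barrier somewhat. The forecaster assumed that the distant methoxypyridine and trifluoromethyl groups would have little direct influence.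

How far apart should the two carbons be at the transition state? The forecaster expected a strongly exothermic step because a carbon-carbon sigma bond would replace a pi bond and a stabilized radical would form. It concluded that the transition state should be early, with C3-C5 long and C3 only slightly pyramidalized.

And the barrier? The forecaster reasoned that the reference state would carry most of the association entropy penalty. It expected the free energy correction to the electronic barrier to be small and positive. From all this it guessed one barrier and one length for C3-C5.

Now turn to the calculation, and keep the drawn structures in front of you.

The change drawn is an attack of a carbon radical on the methylene carbon of a vinyl arene.

You need the ground rules before any energy.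

Both geometries and energies were obtained with a neural network potential, OrbMol v2.

The measure is gas-phase free energy (298 K and 1 atm, low modes after Grimme), from the complex of the two partners.

How high is the climb, then? Here you meet a barrier of 8.6 kcal/mol. One arrangement and conformer of the partners was followed, and a lower one is not ruled out.

The blind forecast of 7.0 kcal/mol for the barrier turned out 1.6 kcal/mol too low.

For the energy balance of the whole step, you have a -25.0 kcal/mol reaction energy, from the first minimum to the last.

Now look at the bonds around C6, the double bond of the vinyl group as drawn. The computation yields C3-C6 at 1.33 Å at the path's start, then C3-C6 measuring 1.35 Å at the saddle, then C3-C6 measuring 1.49 Å at the product end.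

What about the link to the ring? Here you find C6-C9 at 1.47 Å at the reactant end of the path, then C6-C9 measuring 1.45 Å at the saddle point, then C6-C9 measuring 1.39 Å at the product end of the path.

And the new bond? The product has C3-C5 at 1.54 Å at the path's product end, and the saddle point has C3-C5 of length 2.33 Å at the transition state.

The guess of 2.33 Å for C3-C5 came out right to the printed digit. The potential was fitted to ωB97M-V with def2-TZVPD.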